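`CO[C@@H:3]1[CH:8]=[C:7](Oc2ccccc2)[C:9]1=O`

A methoxy group sits on C3 and a phenoxy group on C7 in `CO[C@@H:3]1[CH:8]=[C:7](Oc2ccccc2)[C:9]1=O>>CO/[CH:3]=[CH:8]\[C:7](Oc1ccccc1)=[C:9]=O`. C3 also carries one hydrogen and is a stereocentre as drawn. C8 lies between these two substituted carbons and carries one hydrogen and no other group. C9 carries the carbonyl oxygen and is bonded to both C3 and C7.

The step drawn here, read from left to right, is an electrocyclic ring opening of a cyclobutenone to a vinylketene.

What is the reactant? It is `CO[C@@H:3]1[CH:8]=[C:7](Oc2ccccc2)[C:9]1=O`, and its ring has four carbon atoms, which run C3, C8, C7, C9 and back to C3. The ring holds one carbon-carbon double bond, C7-C8, so the phenoxy group stands on an alkene carbon. The carbonyl carbon C9 has C3 on one side and the phenoxy-bearing C7 on the other. The methoxy group stands on a saturated ring carbon.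

What is the product? It is `CO/[CH:3]=[CH:8]\[C:7](=[C:9]=O)Oc1ccccc1`, an open chain with no four-membered ring. The same four carbons now form a row, with C3 at one end and C9 at the other. C3 and C8 are joined by a double bond. C7 is joined to C9 by a double bond, and C9 keeps its double bond to oxygen, which makes up the ketene unit. The phenyl ring is untouched.

Which bonds change between these two structures? One bond breaks: C9-C3. C8-C3 rises to a double bond. C9-C7 rises to a double bond. C7-C8 drops to a single bond. No bond forms between atoms that were apart in the reactant, and all four changes belong to the same step.

Where do the groups stand in the product? The methoxy group remains on C3, which is now an alkene carbon bearing one hydrogen and is no longer a stereocentre. The phenoxy group remains on C7, which is now the substituted end of the ketene unit and is also bonded to C8. C8 still carries its one hydrogen and links the alkene to the ketene unit.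

At B3LYP-D3(BJ)/def2-SVP in the gas phase: electronic energies, counted from the minimum at the reactant end of the path; a bond's progress is the share made of its change in Wiberg bond order between the path's two ends. This step's barrier is 34.1 kcal/mol and its reaction energy -0.2 kcal/mol. At the saddle point C9-C3 measures 2.16 Å (bond order 0.37).

63%: so far the breaking bond has come at the saddle point; over 632 steps of the class, computed alike, the median is 59%, and the middle eight tenths run from 56% to 63%: this step lies at the upper edge of that span, within a point of its end. Of these steps the half with a reaction energy of -1.5 kcal/mol or under has its saddle points at a median of 58%, the other half at 60%: in this class the bonds have come less far at the saddle points of the steps with the lower reaction energies; this step is of the half with the higher reaction energies. Beside two other classes computed alike, from the most downhill on, each with its median reaction energy and the median of how far the bonds have come at its saddle points: 1,461 steps of the kind a 1,3-dipolar cycloaddition of a nitrile oxide to an alkene: -34.6 kcal/mol, 26%; 43 steps of the kind a retro-Diels-Alder loss of an alkene from a bicyclooctadiene to an arene: -10.3 kcal/mol, 50%; this step's own class, 632 steps: -1.5 kcal/mol, 59%. On a next step of this step's class allow for 4 points to either side of the class's median: eight of ten or more of its steps lie within that; less far the lower that next step's reaction energy. On the same geometries the more reliable ωB97M-V/def2-TZVP gives this step a barrier of 39.1 kcal/mol and a reaction energy of +4.5 kcal/mol. In electronic energy the step is therefore uphill, not downhill. At ωB97M-V/def2-TZVP the median reaction energy for this step's class would be about 0 kcal/mol in place of -1.5 kcal/mol. At ωB97M-V/def2-TZVP the median reaction energy for the 1,3-dipolar cycloaddition of a nitrile oxide to an alkene would be about -45 kcal/mol in place of -34.6 kcal/mol.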